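`c1cc([C:10]#[N+:2][N-:1][C:8]2=[C:3]([CH3:7])CCC2)co1`

What sits on the reacting atoms, as you read them off the drawing? You find a furan ring on C10, attached through a carbon that has no bond to the ring oxygen, and N2 is the only other neighbour of C10. C7 is a methyl carbon on C3. C3 belongs to a five-membered carbocycle and has a double bond to C8, and C8 bears N1. Here is the reaction as drawn: `c1cc([C:10]#[N+:2][N-:1][C:8]2=[C:3]([CH3:7])CCC2)co1>>c1cc(/[CH:10]=[N:2]/[N:1]=[C:8]2/CCC[C:3]2=[CH2:7])co1`. The step drawn here, read from left to right, is a [1,6] shift of hydrogen from a methyl group, cis to the dipole on the far carbon of the vinyl group, to the nitrile carbon of an N-vinyl nitrile imine, giving an azine. This shift is one of two rival steps of this nitrile imine, and this calculation does not show it to beat the other, ring closure to a 4H-pyrazole.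

Which atom changes its partner? H7 passes from C7 to C10: H7-C7 breaks and H7-C10 forms. What happens to the formal charges? The reactant has a plus charge on N2 and a minus charge on N1, and the product has neither. N2-C10 is drawn triple on the left and double on the right. C8-N1 rises to a double bond, C7-C3 rises to a double bond, and C3-C8 drops to a single bond. What do you have at the two carbon ends in the product? C7 is a methylene end on the five-membered ring, and C10 bears the former H7 beside the furan ring.

Every barrier is taken from the reactant at its lowest located minimum; the level is B3LYP-D3(BJ)/def2-SVP throughout, and the kind of energy is electronic; no structure was relaxed in a solvent model: each such model acts on the gas-phase geometries as they are. This step's barrier is 25.8 kcal/mol in the gas phase and 25.3 kcal/mol in a conductor-like polarizable continuum model of toluene; the shift with the change of medium is -0.5 kcal/mol. Among the steps counted for the class, 99 in all, the same change of medium shifts the barrier by -0.3 kcal/mol in the median, and by -0.5 kcal/mol to -0.1 kcal/mol in eight of ten; this step is one of the counted; it lies at the lower edge of that span. As for a further step of this class, the barrier in the gas phase less 0.3 kcal/mol serves as the estimate of the one in the conductor-like model of toluene; the margin on that is 0.2 kcal/mol, the span's greatest distance from the median; no error of a continuum model is in that margin, only the spread of the shift; the margin of this class is larger than half of its median shift (0.2 kcal/mol against 0.3 kcal/mol): in eight of ten counted steps the barrier shifts the same way, by -0.5 kcal/mol at one end and -0.1 kcal/mol at the other, so the class gives the direction and not the size. Worked through for this step, 25.8 kcal/mol less 0.3 kcal/mol equals 25.5 kcal/mol, and the calculation in the conductor-like model of toluene has 25.3 kcal/mol; the two lie 0.2 kcal/mol apart, inside the margin; had nothing been taken off, 0.5 kcal/mol would lie between the two.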